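Before any figure is quoted, what does the step demand of the atoms? In `CN(C)/[CH:3]=[CH:8]/C#N.C[C:1](=[O:10])[O:9][OH:2]>>CN(C)[C@@H:3]1[C@@H:8](C#N)[O:2]1.C[C:1]([OH:10])=[O:9]` the alkene `CN(C)/[CH:3]=[CH:8]/C#N` meets the peracid `C[C:1](=[O:10])[O:9][OH:2]`. C3-O2 forms and C8-O2 forms, so a three-membered ring closes on the drawn product. O2-O9 breaks and O2-H2 breaks, while H2-O10 forms, and the hydrogen ends on the oxygen that was drawn as the carbonyl oxygen. C3-C8 and C1-O10 drop to single bonds, and C1-O9 rises to a double bond.

How high is the saddle point for all this? That question has no meaning until a convention is fixed. For what comes next, the level is ωB97M-V/def2-TZVP//B3LYP-D3(BJ)/def2-SVP in the gas phase and the energies are given in electronic energy, unless something else is named; a barrier is counted from the separated molecules. Under that convention the calculation finds a 20.0 kcal/mol barrier in electronic energy above the separated molecules at ωB97M-V/def2-TZVP//B3LYP-D3(BJ)/def2-SVP in the gas phase.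

What happens once the vibrations are counted in? At the level of the geometry, going from electronic energy to electronic energy with zero-point energy at B3LYP-D3(BJ)/def2-SVP in the gas phase moves the barrier, counted from the separated molecules, by 0.2 kcal/mol, which counts as about the same. And with thermal terms? Here going from electronic energy to enthalpy at B3LYP-D3(BJ)/def2-SVP in the gas phase moves the barrier, counted from the separated molecules, by 0.2 kcal/mol, which counts as about the same. The matching enthalpy value is a 20.1 kcal/mol barrier in enthalpy above the separated molecules at ωB97M-V/def2-TZVP//B3LYP-D3(BJ)/def2-SVP in the gas phase.

What does the next change of kind do here? As computed, going from electronic energy to free energy (harmonic, 1 atm) at B3LYP-D3(BJ)/def2-SVP in the gas phase raises the barrier, counted from the separated molecules, by 11.9 kcal/mol. The result is a 31.9 kcal/mol barrier in free energy (harmonic, 1 atm) above the separated molecules at ωB97M-V/def2-TZVP//B3LYP-D3(BJ)/def2-SVP in the gas phase. The free energy of activation is the difference in free energy between the saddle point and the chosen starting point, and it is the quantity that enters a rate expression.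

Does the handling of the softest vibrations matter? With them treated differently the saddle point stands at a 33.1 kcal/mol barrier in free energy (low modes after Grimme, 1 atm) above the separated molecules at ωB97M-V/def2-TZVP//B3LYP-D3(BJ)/def2-SVP in the gas phase. Which standard state is meant? Changing it as well leads to a 31.2 kcal/mol barrier in free energy (low modes after Grimme, 1 M) above the separated molecules at ωB97M-V/def2-TZVP//B3LYP-D3(BJ)/def2-SVP in the gas phase.

One thing remains to be known: from where is the count taken? The two molecules can form a complex ahead of the saddle point, and that complex is a starting point of its own. Measured from it, the same saddle point corresponds to a 25.2 kcal/mol barrier in electronic energy above the complex of the two partners at ωB97M-V/def2-TZVP//B3LYP-D3(BJ)/def2-SVP in the gas phase. In free energy from the same complex the optimised structures yield a 25.7 kcal/mol barrier in free energy (low modes after Grimme, 1 M) above the complex of the two partners at ωB97M-V/def2-TZVP//B3LYP-D3(BJ)/def2-SVP in the gas phase. How far apart do the two zeros lie at the level of the geometry itself? There, counted from the complex of the two partners the barrier in electronic energy at B3LYP-D3(BJ)/def2-SVP in the gas phase is 7.9 kcal/mol higher than counted from the separated molecules. One caution: in a basis of this size each partner borrows the other's basis functions once the two are close, which lowers the complex and the transition state by a few kcal/mol against the separated molecules (basis-set superposition).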